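What barrier does this step have, and what does its transition state look like: `C1CC(S[C:7]([O:4][CH2:8][CH:9]=[CH2:1])=[S:3])C1>>C1CC(S[C:7](=[O:4])[S:3][CH2:1][CH:9]=[CH2:8])C1`?

On seeing these structures the forecaster reasoned that a weak carbon-sulfur double bond would be traded for a strong carbon-oxygen double bond. It also thought that a sulfur-carbon single bond would replace an oxygen-carbon single bond of comparable strength. A large driving force was therefore expected.

Let us read the drawing together before following that thought further. The allyl group hangs from O4 through C8, and C9 and C1 are its alkene carbons. C7 carries O4, the double-bonded S3 and a second sulfur that bears the cyclobutane ring. Across the step, S3-C1 forms and O4-C8 breaks. In the product, C7-O4 rises to a double bond and S3-C7 drops to a single bond. The alkene moves as well: C8-C9 rises to a double bond and C9-C1 drops to a single bond. The reacting atoms O4, C8, C9, C1, S3 and C7 make a ring of six atoms, and the transition state on this path is a boat.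

As drawn, from left to right, this step is a concerted [3,3] rearrangement of an O-allylic thiono compound to the S-allylic thiolo compound.

Now back to the forecaster's reasoning. The forecaster pictured the thiocarbonyl sulfur as soft, large and polarizable, so it expected that atom to begin bonding to C1 at long range. It reasoned that O4 would be a reasonably good leaving atom once C7 gained carbonyl character. To the forecaster, the boat would suffer eclipsing across the ring. The forecaster judged that this cost should go into its figure for the barrier. It expected the breaking carbon-oxygen bond to be clearly stretched at the transition state. It also expected the forming sulfur-carbon bond to be still long, given the larger radius of sulfur. The forecaster concluded that the transition state would be central, with substantial geometric reorganization already present.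

Now we can turn to the calculation. One convention comes before any energy: what follows is electronic energy at PBE0-D3(BJ)/def2-TZVP on geometries from B3LYP-D3(BJ)/def2-SVP in the gas phase wherever nothing else is named, with each barrier counted from the reactant at its lowest located minimum. The energy balance between the two sides of the step is a reaction energy of -15.3 kcal/mol in electronic energy between the separate, relaxed molecules of the two sides at PBE0-D3(BJ)/def2-TZVP//B3LYP-D3(BJ)/def2-SVP in the gas phase. For the climb itself, the calculation finds a barrier of 27.7 kcal/mol in electronic energy above the reactant at its lowest located minimum at PBE0-D3(BJ)/def2-TZVP//B3LYP-D3(BJ)/def2-SVP in the gas phase. The blind forecast of 31.0 kcal/mol for the barrier in electronic energy above the reactant at its lowest located minimum at PBE0-D3(BJ)/def2-TZVP//B3LYP-D3(BJ)/def2-SVP in the gas phase was 3.3 kcal/mol too high.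

The saddle point has a single imaginary frequency of 393i cm-1, and the path runs in one stage.

Next come the two bonds that form and break. The new bond ends the path with an S3-C1 distance of 1.84 Å at the product end of the path, and the saddle point has an S3-C1 distance of 2.58 Å at the transition state. The forecast of 2.55 Å for S3-C1 was 0.03 Å too short, which counts as a hit. The bond that breaks sets out with an O4-C8 distance of 1.45 Å at the reactant end of the path, and the saddle point has an O4-C8 distance of 1.91 Å at the transition state. The forecast of 2.08 Å for O4-C8 was 0.17 Å too long. As for the motion across the saddle, O4-C8 makes up 73% of the stretching of the two forming and breaking bonds in the imaginary mode, and S3-C1 makes up 27% of the stretching of the two forming and breaking bonds in the imaginary mode.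

Distances are one measure of progress, and electrons give another. Here charges are IAO charges and bond orders are Wiberg bond orders in the IAO basis, at B3LYP-D3(BJ)/def2-SVP. The oxygen that is leaving carries a charge of -0.30 e on O4 at the reactant end of the path and then a charge of -0.38 e on O4 at the transition state. The terminal alkene carbon that is being attacked carries a charge of -0.26 e on C1 at the reactant end of the path and then a charge of -0.18 e on C1 at the transition state. On either side of C7, the saddle point has a bond order of 1.44 for C7-O4 and a bond order of 1.36 for S3-C7. Along the allyl part it has a bond order of 1.36 for C8-C9 and a bond order of 1.55 for C9-C1.

That leaves the two main bonds, with a bond order of 0.30 for S3-C1 and a bond order of 0.41 for O4-C8. S3-C1 has covered 31% of the way to its product bond order, and O4-C8 has covered 54% of the way to its product bond order. O4-C8 is further along than S3-C1 at the transition state. On average the two forming and breaking bonds stand at 42% of their change in bond order at the transition state, and the calculation assigns a synchronicity of 0.74 at the transition state. The blind forecast that the transition state would be central holds: the transition state is central.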